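My notes show several numbers for one saddle point, so what is the barrier of this step?

Start with the bonds in `COC(=O)C[C:8]#[N+:9][S-:7].c1cc([CH:6]=[CH2:5])co1>>COC(=O)C[C:8]1=[N:9][S:7][C@H:6](c2ccoc2)[CH2:5]1`. C8-C5 and S7-C6 are the two new bonds, and no bond breaks outright. C5-C6 drops to a single bond. C8-N9, drawn triple on the left, stands double on the right. On the left N9 carries the positive formal charge and S7 the negative one, and in the ring both are neutral. The alkene brings C5, its methylene end, and C6, which bears the furan ring. The product has a five-membered ring holding one sulfur and one nitrogen.

The step drawn here, read from left to right, is a 1,3-dipolar cycloaddition of a nitrile sulfide to an alkene.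

How high does the saddle point stand? How does that height move from one kind of energy to the next? And from which zero is it counted?

Let us fix the convention: energies are given in electronic energy at ωB97M-V/def2-TZVP//B3LYP-D3(BJ)/def2-SVP in the gas phase, unless something else is named, and a barrier is counted from the separated molecules. For this step the calculation gives a 7.7 kcal/mol barrier in electronic energy above the separated molecules at ωB97M-V/def2-TZVP//B3LYP-D3(BJ)/def2-SVP in the gas phase. Think of that as the foot of a ladder, where every rung is a valid number for one and the same saddle point. The next rung is a 9.1 kcal/mol barrier in electronic energy with zero-point energy above the separated molecules at ωB97M-V/def2-TZVP//B3LYP-D3(BJ)/def2-SVP in the gas phase. Then comes an 8.6 kcal/mol barrier in enthalpy above the separated molecules at ωB97M-V/def2-TZVP//B3LYP-D3(BJ)/def2-SVP in the gas phase. The rung after that holds a 22.6 kcal/mol barrier in free energy (harmonic, 1 atm) above the separated molecules at ωB97M-V/def2-TZVP//B3LYP-D3(BJ)/def2-SVP in the gas phase. The treatment of the low modes brings a 23.4 kcal/mol barrier in free energy (low modes after Grimme, 1 atm) above the separated molecules at ωB97M-V/def2-TZVP//B3LYP-D3(BJ)/def2-SVP in the gas phase.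

For a dissolved species, the standard state is a reference concentration, the amount per volume at which each species is taken to stand when its free energy is quoted.

With that reference the harmonic rung reads as a 20.7 kcal/mol barrier in free energy (harmonic, 1 M) above the separated molecules at ωB97M-V/def2-TZVP//B3LYP-D3(BJ)/def2-SVP in the gas phase, and the top of the ladder is a 21.5 kcal/mol barrier in free energy (low modes after Grimme, 1 M) above the separated molecules at ωB97M-V/def2-TZVP//B3LYP-D3(BJ)/def2-SVP in the gas phase.

Now the zero. The same saddle point also carries an 18.2 kcal/mol barrier in electronic energy above the complex of the two partners at ωB97M-V/def2-TZVP//B3LYP-D3(BJ)/def2-SVP in the gas phase. The same zero gives a 19.6 kcal/mol barrier in free energy (low modes after Grimme, 1 M) above the complex of the two partners at ωB97M-V/def2-TZVP//B3LYP-D3(BJ)/def2-SVP in the gas phase.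

How far apart do the two zeros lie? Counted from the complex of the two partners the barrier in electronic energy at B3LYP-D3(BJ)/def2-SVP in the gas phase is 13.0 kcal/mol higher than counted from the separated molecules. The depth of the complex is no sharp number here: in a double-zeta basis close partners borrow each other's basis functions, and that lowers both the complex and the transition state by a few kcal/mol against the separated molecules.

Where does the step lead?

The step has a reaction energy of -43.1 kcal/mol in electronic energy between the minima at the two ends of the path at ωB97M-V/def2-TZVP//B3LYP-D3(BJ)/def2-SVP in the gas phase.

The geometry level has a reaction energy of -33.7 kcal/mol in electronic energy between the minima at the two ends of the path at B3LYP-D3(BJ)/def2-SVP in the gas phase.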